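In the reaction `CC(=O)O/[CH:6]=[CH:4]/[CH:9]=[CH2:5].c1ccc([CH:1]=[S:3])cc1>>CC(=O)O[C@@H:6]1[CH:4]=[CH:9][CH2:5][S:3][C@H:1]1c1ccccc1` two bonds have to be made, C6-C1 and C5-S3, while C6-C4 drops to a single bond, C9-C5 drops to a single bond, C1-S3 drops to a single bond and C4-C9 rises to a double bond. The step drawn here, read from left to right, is a hetero-Diels-Alder reaction of a diene with a thiocarbonyl compound. The diene `[CH2:5]=[CH:9]/[CH:4]=[CH:6]/OC(C)=O` is an open chain of four carbons in the sequence C6, C4, C9, C5, with its two double bonds joined through the central carbon-carbon single bond. Its terminal carbon C6 bears one hydrogen and the acetoxy group, attached through the ester's single-bonded oxygen, and the double bond at C6 is drawn E. The other terminal carbon, C5, is an unsubstituted methylene end. The thiocarbonyl compound `[S:3]=[CH:1]c1ccccc1` is thiobenzaldehyde: sulfur S3 is doubly bonded to C1, which bears one hydrogen and the phenyl ring. At the saddle point the reacting atoms form a ring of six atoms, and the transition state is exo, with phenyl as the reference group. The product `CC(=O)O[C@@H:6]1[CH:4]=[CH:9][CH2:5][S:3][C@H:1]1c1ccccc1` holds a new six-membered ring of five carbons and one sulfur. Its sulfur now bears two carbons, and C6 and C1 are neighbouring stereocentres, carrying the acetoxy group and the phenyl ring respectively. On geometries from B3LYP-D3(BJ)/def2-SVP throughout: electronic energies in the gas phase, with barriers from the separated molecules. Between M06-2X/def2-TZVP and ωB97M-V/def2-TZVP this step's barrier moves by +1.0 kcal/mol: from 7.3 kcal/mol to 8.3 kcal/mol. For that change the class's median is +0.6 kcal/mol over 148 steps computed alike; eight of ten lie between -0.5 kcal/mol and +1.2 kcal/mol; this step lies inside that span. In size the class's median move, +0.6 kcal/mol, stays under the allowance, so the allowance matters more; for a next step of this class computed alike, add the class's median to its barrier at M06-2X/def2-TZVP and allow 1.1 kcal/mol either way for the barrier at ωB97M-V/def2-TZVP: in eight of ten cases or more a counted step stayed within the allowance. If nothing is added, this step's barrier at M06-2X/def2-TZVP is 1.0 kcal/mol off the one at ωB97M-V/def2-TZVP; with the median added the sum reads 7.9 kcal/mol and misses by 0.4 kcal/mol: within the allowance. The 148 steps counted include this step.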